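`C[N-:8][N+:7]#[C:4]C(F)(F)F.NC(=O)[CH:6]=[CH2:9]`

The bonds to make are C4-C6 and N8-C9, and the bonds that give up order are C4-N7 and C6-C9, all in this reaction: `C[N-:8][N+:7]#[C:4]C(F)(F)F.NC(=O)[CH:6]=[CH2:9]>>C[N:8]1[N:7]=[C:4](C(F)(F)F)[C@H:6](C(N)=O)[CH2:9]1`. The step drawn here, read from left to right, is a 1,3-dipolar cycloaddition of a nitrile imine to an alkene.

Take the left-hand side, one molecule at a time. The nitrile imine `C[N-:8][N+:7]#[C:4]C(F)(F)F` is an open chain: a methyl group on N8, then N7, then C4, then a trifluoromethyl group. N8 carries the formal negative charge and N7 the formal positive one. N7 and C4 share a triple bond as drawn. The alkene `[CH2:9]=[CH:6]C(N)=O` has two reacting carbons. C9 is a bare methylene end. C6 holds one hydrogen and the carboxamide group, whose carbonyl carbon is bonded straight to C6.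

Now the bonds, one at a time. C4-C6 forms, and this ties the carbon carrying the trifluoromethyl group to the carbon carrying the amide. N8-C9 forms, and this ties the methylated nitrogen to the methylene end. Nothing breaks outright as drawn: every pair of atoms linked on the left stays linked on the right. C4-N7 drops to a double bond. C6-C9 drops to a single bond. N8-N7 is a single line in both drawings. The formal charges on N7 and N8 are gone from the drawn product.

The product `C[N:8]1[CH2:9][C@@H:6](C(N)=O)[C:4](C(F)(F)F)=[N:7]1` is a ring of five atoms, and going round it one meets N8, N7, C4, C6 and C9. The methyl group stays on N8, the trifluoromethyl group stays on C4, and the carboxamide group stays on C6. C6 keeps its hydrogen and is a stereocentre, drawn with one configuration. C9 is now a ring methylene between C6 and N8.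

Between these two ends the path crosses one saddle point, and the calculation followed it down to both sides. At that saddle point the reacting atoms N8, N7, C4, C6 and C9 form a ring of five atoms, and the amide's carbonyl group is s-cis to the reacting C6-C9 double bond. What remains to ask is how far C4-C6 and N8-C9 have come at that point.

Energies are electronic, at B3LYP-D3(BJ)/def2-SVP in the gas phase, counted from the complex of the two partners; how far a bond has come means the share made of its change in Wiberg bond order between the path's two ends. This step's barrier is 5.1 kcal/mol and its reaction energy -64.4 kcal/mol. The saddle point has C4-C6 at 2.41 Å (bond order 0.21) and N8-C9 at 2.36 Å (bond order 0.22). There the two forming bonds have come 21% of their way on the mean; in its class, 273 steps computed alike, the median is 23% and eight of ten lie between 19% and 26%: this step lies inside that span. These steps split at their median reaction energy, -56.0 kcal/mol: the more downhill half has its saddle points at a median of 22%, the other half at 25%: in this class the bonds have come less far at the saddle points of the more downhill steps; this step is of the more downhill half. Three classes computed alike, in the order of their median reaction energies, each with that median and with the median of how far the bonds have come at its saddle points: this step's own class, 273 steps: -56.0 kcal/mol, 23%; 43 steps of the kind a retro-Diels-Alder loss of an alkene from a bicyclooctadiene to an arene: -10.3 kcal/mol, 50%; 67 steps of the kind a [1,7]-sigmatropic hydrogen shift: -3.7 kcal/mol, 49%. In this step's class the bonds have come within 4 points of the class's median in eight of ten or more of the steps: so much to allow for on a next step of the class; less far the more downhill that next step is.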